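Notes to self on the ring closure `C=[C:7](/[C:1](C)=[CH:5]\C)[NH:8]N>>C=[C:7]1[C-:1](C)[C@@H:5](C)[N@@H+:8]1N`. Start from the drawing. The reactant `C=[C:7]([NH:8]N)/[C:1](C)=[CH:5]\C` is a chain of two carbon-carbon double bonds. C7 carries a methylene end and the nitrogen N8. N8 holds one hydrogen and an amino group. C1, next to C7, carries a methyl group and is drawn with a double bond to C5. C5 holds one hydrogen and a methyl group of its own.

In the product `C=[C:7]1[C-:1](C)[C@@H:5](C)[N@@H+:8]1N` the N8-C5 bond forms. C1-C5 drops to a single bond. The ring then holds four atoms: N8, C7, C1 and C5. No hydrogen moves. N8 is drawn with a positive formal charge and C1 with a negative one.

What would one expect from the drawing alone? The forecaster reasoned that a neutral nitrogen adding to an alkene with no helping substituent should be very costly in the gas phase. It reasoned that the negative charge on C1 would find support only from the neighbouring C7 and its methylene end, and that the methyl group on C1 would work against it. The forecaster argued that a small ring with separated charges and no surroundings to hold them should lie high above the reactant. It inferred that the transition state should therefore sit close to the product side. The forecaster pictured a single smooth ascent and expected no hidden intermediate along it.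

Conventions before any number. For energies, barriers are counted from the minimum at the reactant end of the path; unless something else is named they are given in electronic energy, in the gas phase, at B3LYP-D3(BJ)/def2-SVP. For the bonding, by bond order is meant the Wiberg bond order in the IAO basis, by charge the IAO charge.

Now walk the path from the reactant end, watching the gap between N8 and C5. Around the middle of the stretch the calculation gives the following state of the molecule: 53% into the stretch of the path in which the bonds change, the electronic energy at B3LYP-D3(BJ)/def2-SVP in the gas phase stands at 63.2 kcal/mol above the minimum at the reactant end of the path; N8-C5 is 1.99 Å long (bond order 0.39).

Where does the top lie? In the calculation, the transition state comes at 68% of the stretch of the path in which the bonds change. The climb comes out as a 65.5 kcal/mol barrier in electronic energy above the minimum at the reactant end of the path at B3LYP-D3(BJ)/def2-SVP in the gas phase. A single point on the same geometry gives a 67.1 kcal/mol barrier in electronic energy above the minimum at the reactant end of the path at ωB97M-V/def2-TZVP//B3LYP-D3(BJ)/def2-SVP in the gas phase.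

Next thing to check is the nitrogen-carbon contact just past the top. There the calculation has it that 73% into the stretch of the path in which the bonds change, the electronic energy at B3LYP-D3(BJ)/def2-SVP in the gas phase stands at 65.2 kcal/mol above the minimum at the reactant end of the path; N8-C5 is 1.82 Å long (bond order 0.64).

Now the forecast against the calculation. On the height: the blind forecast of 48.0 kcal/mol for the barrier in electronic energy above the minimum at the reactant end of the path at B3LYP-D3(BJ)/def2-SVP in the gas phase came out 17.5 kcal/mol too low. On where the top sits: the blind forecast that the transition state would be late holds: judged by how far the bond changes have come, the transition state is late. On the course of the path: the forecast that the path would run in one stage holds: along the path the bonds change in one stage.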